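Look at the two molecules before anything else. The dipole is `Cl[C:6]#[N+:7][N-:1]c1ccccc1`: a chain of three reacting atoms, C6, N7 and N1. C6 carries a chlorine atom, N1 carries a phenyl ring, and N7 sits between them with nothing else attached. The alkene is `C[CH:4]=[CH2:3]`: C4 bears a methyl group, while C3 is a plain methylene end.

What has to happen? Each end of the dipole bonds to one alkene carbon, and a five-membered ring closes. Which end meets which? There lies the fork. On the substituted carbon at nitrogen path, C6-C3 forms and N1-C4 forms, giving `C[C@@H:4]1[CH2:3][C:6](Cl)=[N:7][N:1]1c1ccccc1`, with the methyl group next to the phenyl-bearing nitrogen. On the substituted carbon at carbon path, C6-C4 forms and N1-C3 forms, giving `C[C@@H:4]1[CH2:3][N:1](c2ccccc2)[N:7]=[C:6]1Cl`, with the methyl group next to the chlorine-bearing carbon. On either path the alkene bond between C3 and C4 drops to a single bond, and the triple bond between C6 and N7 drops to a double bond.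

What would you say from the structures alone? A forecaster who saw no numbers argued from orbitals to begin with. The forecaster reasoned that the filled frontier orbital of the alkene should be weighted toward the methylene end C3, and that the empty orbital of the dipole should be weighted toward C6. It reasoned that the best overlap would therefore pair C6 with C3. The forecaster also pictured the carbon-carbon bond running ahead of the nitrogen-carbon bond, so that C4 would carry some radical or cationic character that its methyl group could support. The rival approach would, in the forecaster's view, push the methyl group and the chlorine close to each other. The forecaster expected that the substituted carbon at nitrogen path would have the lower barrier.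

A word on conventions: barriers are counted from the separated molecules; unless something else is named they are given in electronic energy, in the gas phase, at ωB97M-V/def2-TZVP//B3LYP-D3(BJ)/def2-SVP. On the barriers, the blind forecast that the substituted carbon at nitrogen path would have the lower barrier does not hold: the barrier in electronic energy above the separated molecules at ωB97M-V/def2-TZVP//B3LYP-D3(BJ)/def2-SVP in the gas phase on the substituted carbon at carbon path, 4.2 kcal/mol, and that on the substituted carbon at nitrogen path, 3.4 kcal/mol, are about the same.

Now follow each path to its saddle point, where the reacting atoms form a ring of five atoms. You will want to know how far the new bonds have come, and for that the bond orders are of Wiberg's kind, in the IAO basis, at B3LYP-D3(BJ)/def2-SVP. The optimised structure of the one path has C6-C3 at 2.38 Å and N1-C4 at 2.59 Å at the transition state of the substituted carbon at nitrogen path. There, C6-C3 stands at 20% of its change in bond order, and N1-C4 stands at 14% of its change in bond order. Turn the alkene round, and the calculation finds C6-C4 at 2.39 Å and N1-C3 at 2.54 Å at the transition state of the substituted carbon at carbon path. In bond-order terms, C6-C4 stands at 20% of its change in bond order, and N1-C3 stands at 16% of its change in bond order. As for the position along the way, the transition state is early in both paths.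

How do the two products compare in energy? In the calculation, the reaction energy in electronic energy between the separate, relaxed molecules of the two sides at ωB97M-V/def2-TZVP//B3LYP-D3(BJ)/def2-SVP in the gas phase on the substituted carbon at carbon path, -76.4 kcal/mol, and that on the substituted carbon at nitrogen path, -77.1 kcal/mol, are about the same.

And the geometry's own level, what does it say of the barriers? There, the barrier in electronic energy above the separated molecules at B3LYP-D3(BJ)/def2-SVP in the gas phase on the substituted carbon at carbon path, 0.2 kcal/mol, and that on the substituted carbon at nitrogen path, -0.7 kcal/mol, are about the same.

Back to the fork itself, then. Set side by side, the barrier in electronic energy above the separated molecules at ωB97M-V/def2-TZVP//B3LYP-D3(BJ)/def2-SVP in the gas phase of the substituted carbon at nitrogen path and that of the substituted carbon at carbon path lie 0.8 kcal/mol apart, which counts as about the same. For the verdict, the substituted carbon at nitrogen path and the substituted carbon at carbon path lie too close to name a winner.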